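`O=[S@@:4]1[CH2:6][CH:1]=[CH:5][CH2:8][O:2]1>>O=[S:4]=[O:2].[CH2:6]=[CH:1][CH:5]=[CH2:8]`

`O=[S@:4]1[CH2:6][C:1](F)=[CH:5][CH2:8][O:2]1>>O=[S:4]=[O:2].F[C:1](=[CH2:6])[CH:5]=[CH2:8]`

Each of the two reactions drawn here, read from left to right, is a retro-hetero-Diels-Alder loss of sulfur dioxide from a sultine to a diene.

The ring is the same in both reactions: a six-membered sultine that runs from S4 through C6, C1, C5, C8 and O2 back to S4, with a second oxygen on S4 and a double bond between C1 and C5. In the hydrogen member and the fluoro member alike, two bonds break, C6-S4 and C8-O2, and no new pair of atoms is joined. C6-C1 and C5-C8 each rise to a double bond, C1-C5 drops to a single bond, and O2-S4 rises to a double bond. The one change is the group on C1: hydrogen in the hydrogen member, fluorine in the fluoro member. Neither breaking bond ends on C1, which is bonded directly to C6, the carbon that loses its bond to S4. Both members release sulfur dioxide. The four carbons C6, C1, C5 and C8 remain as butadiene in the hydrogen member and as butadiene with fluorine on C1 in the fluoro member.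

For either member a barrier is the height above the reactant at its lowest located minimum; each structure is the one optimised at B3LYP-D3(BJ)/def2-SVP, whatever the level of its energy; the numbers compared are electronic energies in the gas phase; no lower barrier is named where the two lie within 1.0 kcal/mol. The members are compared by their exo transition states, and the endo ones are left out.

At B3LYP-D3(BJ)/def2-SVP one finds a barrier of 21.2 kcal/mol for the hydrogen member and of 19.4 kcal/mol for the fluoro member: the fluoro member has the lower one, by 1.8 kcal/mol.

At B3LYP-D3(BJ)/def2-TZVP, the hydrogen member has a barrier of 17.1 kcal/mol and the fluoro member one of 15.5 kcal/mol: the two lie 1.6 kcal/mol apart, and the fluoro member has the lower barrier.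

With the change of level the hydrogen member's barrier moves by -4.1 kcal/mol and the fluoro member's by -3.9 kcal/mol; the gap, the fluoro member's barrier less the hydrogen member's, goes from -1.8 kcal/mol to -1.6 kcal/mol: a move of 0.2 kcal/mol.

Across 240 counted pairs of 221 reactions in this class, the sizes of the moves have these medians: 4.4 kcal/mol for a barrier, 0.3 kcal/mol for a gap; for eight of ten gaps the move is 1.0 kcal/mol or less; among the 117 pairs with a called gap at B3LYP-D3(BJ)/def2-SVP the order is the same at B3LYP-D3(BJ)/def2-TZVP for 105, the other way round for none and too close to call for 12; this pair is among those counted.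

Where a further pair of the class comes in, the gap at B3LYP-D3(BJ)/def2-TZVP is estimated as the gap at B3LYP-D3(BJ)/def2-SVP, plus or minus 1.0 kcal/mol in eight cases of ten; against a gap's 0.3 kcal/mol, a barrier's own median move is 4.4 kcal/mol: twice as much or more; how true either level is lies outside these numbers.

Worked on this pair: a move of 0.2 kcal/mol, within the 1.0 kcal/mol that eight of ten keep; the order of the two holds, with the fluoro member the lower at B3LYP-D3(BJ)/def2-SVP as at B3LYP-D3(BJ)/def2-TZVP.

How often such an estimate holds was counted on some computed cases of the class; for further cases it may hold less often.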